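Which bonds have to be made and broken in `[CH2:3]=[O+:1][O-:6].FC(F)C[OH:4]>>FC(F)C[O:4][CH2:3][O:1][OH:6]`? You need two new ones, C3-O4 and O6-H4, and one has to go, O4-H4. As drawn, from left to right, this step is an addition of the O-H bond of a single water or alcohol molecule across a carbonyl oxide, computed in the gas phase.

What stands on the left? The carbonyl oxide, `[CH2:3]=[O+:1][O-:6]`, is a chain of three non-hydrogen atoms: a methylene carbon, C3, double-bonded to O1, with O6 at the far end. O1 carries a positive formal charge and O6 a negative one. Its partner, `[OH:4]CC(F)F`, is an alcohol whose hydroxyl oxygen is O4, bearing H4; two carbons along from O4, the chain ends in a difluoromethyl group.

And on the right? You find a single uncharged molecule, `[OH:6][O:1][CH2:3][O:4]CC(F)F`, a hydroperoxide. C3-O1 drops to a single bond, and C3 now stands between O4 and O1. O6 is the terminal oxygen of the hydroperoxide group, and H4 is the hydrogen on it.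

The geometries, the harmonic frequencies and the energies all come from one level, B3LYP-D3(BJ)/def2-SVP in the gas phase; throughout this class two molecules become one; for both reaction energies the reactant side's energy is taken off the product side's: a difference between the separate, relaxed molecules of the two sides. The electronic reaction energy of this step, -55.1 kcal/mol, becomes -51.3 kcal/mol with zero-point energy: the correction amounts to +3.8 kcal/mol. Every vibration keeps some energy even at absolute zero, its zero-point energy; two molecules end as one, so free motion has turned into further vibrations, and the product side holds more zero-point energy. Over 22,029 computed steps of every class in which two molecules become one (up to 28 non-hydrogen atoms), around a median of +4.5 kcal/mol, four in five of the corrections lie from +3.4 kcal/mol to +5.6 kcal/mol; where no class is known, add 4.5 kcal/mol to the electronic reaction energy and keep a margin of 1.1 kcal/mol. That margin comes from the classes counted, most of them cycloadditions, and holds less often outside them. Among 95 counted steps of this class the median correction is +3.7 kcal/mol; +2.9 kcal/mol to +4.9 kcal/mol holds four in five; this step's own correction lies inside that range. With the class known, add 3.7 kcal/mol to a further step's electronic reaction energy to get the one with zero-point energy, with a margin of 1.2 kcal/mol (how far that range reaches from its median); such a margin covers the correction alone and says nothing of how accurate either reaction energy is. For this step the count of molecules alone leads to -50.6 kcal/mol, the calculation to -51.3 kcal/mol: a gap of 0.7 kcal/mol, inside the count's margin of 1.1 kcal/mol. By the class's median, -55.1 kcal/mol plus 3.7 kcal/mol, the estimate for this step is -51.4 kcal/mol: a gap of 0.1 kcal/mol to the computed -51.3 kcal/mol, inside the class's margin of 1.2 kcal/mol; on this step the class's rule is the closer of the two.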